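`C/[N:2]=[N+:3](\C)[N-:7]C.C1C[CH:4]=[CH:5]O1`

Student: What is the barrier of this step, exactly, when several different numbers can all be called the barrier?

Tutor: Two bonds have to be made, N2-C4 and N7-C5, in this reaction: `C/[N:2]=[N+:3](\C)[N-:7]C.C1C[CH:4]=[CH:5]O1>>C[N:2]1[N:3](C)[N:7](C)[C@H:5]2OCC[C@@H:4]12`. Nothing drawn has to break outright. N2-N3 drops to a single bond, and C4-C5 drops to a single bond. The three nitrogens and the two alkene carbons end up in a new five-membered ring, fused to the oxygen-containing ring of the alkene.

As drawn, from left to right, this step is a 1,3-dipolar cycloaddition of an azimine to an alkene.

Your question splits into two smaller ones. What kind of energy do we quote for the saddle point? And from which zero do we count it? We need one convention to begin with: unless something else is named, an energy here is an electronic energy at ωB97M-V/def2-TZVP on geometries from B3LYP-D3(BJ)/def2-SVP in the gas phase and a barrier is counted from the separated molecules.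

Begin with the bare electronic energy, where the step has a barrier that comes to 23.0 kcal/mol in electronic energy above the separated molecules at ωB97M-V/def2-TZVP//B3LYP-D3(BJ)/def2-SVP in the gas phase. Now let the vibrations in, one term at a time. With the zero-point term the step shows a barrier that comes to 24.2 kcal/mol in electronic energy with zero-point energy above the separated molecules at ωB97M-V/def2-TZVP//B3LYP-D3(BJ)/def2-SVP in the gas phase. Enthalpy is the next kind, and for it the step shows a barrier that comes to 23.5 kcal/mol in enthalpy above the separated molecules at ωB97M-V/def2-TZVP//B3LYP-D3(BJ)/def2-SVP in the gas phase.

What happens when we go on to free energy? The harmonic treatment brings a barrier that comes to 37.6 kcal/mol in free energy (harmonic, 1 atm) above the separated molecules at ωB97M-V/def2-TZVP//B3LYP-D3(BJ)/def2-SVP in the gas phase. The low modes can also be handled after Grimme, and that treatment brings a barrier that comes to 37.8 kcal/mol in free energy (low modes after Grimme, 1 atm) above the separated molecules at ωB97M-V/def2-TZVP//B3LYP-D3(BJ)/def2-SVP in the gas phase.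

One choice remains within free energy. The standard state for dissolved molecules is a reference concentration at which each species is counted, in place of a reference pressure. On that footing the harmonic treatment brings a barrier that comes to 35.7 kcal/mol in free energy (harmonic, 1 M) above the separated molecules at ωB97M-V/def2-TZVP//B3LYP-D3(BJ)/def2-SVP in the gas phase. The Grimme treatment on the same footing brings a barrier that comes to 35.9 kcal/mol in free energy (low modes after Grimme, 1 M) above the separated molecules at ωB97M-V/def2-TZVP//B3LYP-D3(BJ)/def2-SVP in the gas phase.

So far every count has started from the separated molecules. Is there a second place to start? The step also has a barrier that comes to 29.5 kcal/mol in electronic energy above the complex of the two partners at ωB97M-V/def2-TZVP//B3LYP-D3(BJ)/def2-SVP in the gas phase. With the low modes after Grimme, the same start gives a barrier that comes to 31.1 kcal/mol in free energy (low modes after Grimme, 1 atm) above the complex of the two partners at ωB97M-V/def2-TZVP//B3LYP-D3(BJ)/def2-SVP in the gas phase.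

How far apart do the two zeros lie?

Counted from the complex of the two partners the barrier in electronic energy at B3LYP-D3(BJ)/def2-SVP in the gas phase is 8.7 kcal/mol higher than counted from the separated molecules. Keep basis-set superposition in mind: with a double-zeta basis, partners that sit close use each other's basis functions, so the complex and the saddle point both come out a few kcal/mol too low relative to the separated molecules.

Where does the step lead? The step closes with a reaction energy that comes to -21.3 kcal/mol in electronic energy between the minima at the two ends of the path at B3LYP-D3(BJ)/def2-SVP in the gas phase. It also shows a reaction energy that comes to -26.0 kcal/mol in electronic energy between the minima at the two ends of the path at ωB97M-V/def2-TZVP//B3LYP-D3(BJ)/def2-SVP in the gas phase.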